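What does it cost to bond the two outer nitrogens of an azide to the two alkyne carbons of this substrate? Let us put the step on the board as drawn: `[CH:9]#[C:7]c1cc(ccc1)Nc1c2c(nc(n1)Nc1c[nH]nc1)cccc2.c1cc(F)ccc1C[N:1]=[N+:8]=[N-:4]>>c1cc2nc(Nc3cn[nH]c3)nc(Nc3cc(ccc3)-[c:7]3[n:4][n:8][n:1](Cc4ccc(F)cc4)[cH:9]3)c2cc1`. The drawing shows a cycloaddition of an azide to a terminal alkyne that gives the 1,4-triazole.

We begin with what the drawing tells us. In the substrate, C7 and C9 are joined by a triple bond. Besides C7, C9 carries only a hydrogen. C7 carries a benzene ring, and that ring holds, through an amine nitrogen, a fused ring system that bears a pyrazole ring through a second amine nitrogen. In the fluorobenzyl azide, three nitrogens stand in a row: N1 carries the methylene of the fluorobenzyl group, N8 stands in the middle, and N4 is the bare terminal atom.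

Two bonds form, C9-N1 and C7-N4, and a ring closes. Note the pairing: the carbon with the hydrogen meets the nitrogen with the fluorobenzyl group, and the carbon with the benzene ring meets the bare nitrogen.

So we have questions for the transition state. How wide is each gap, and is one of them the wider? How much bonding stands across each gap, and what do C9-C7, N1-N8 and N8-N4 show there? The origin of both energies and geometries is the neural network potential OrbMol v2. The potential imitates ωB97M-V with def2-TZVPD. Geometries and energies both carry a correction from a small network trained on related steps at the potential's target DFT level.

Take the gaps. C7-N4 in the transition state, 2.19 Å, is longer than C9-N1, 2.09 Å. For scale, the formed bonds come in as C9-N1 at 1.35 Å at the end of the path and C7-N4 at 1.36 Å at the product end.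

A word on terms: Wiberg bond orders and charges are those of GFN2-xTB. Across the two gaps we find a bond order of 0.27 for C9-N1 at the saddle point and a bond order of 0.26 for C7-N4. The bond between the alkyne carbons shows a bond order of 2.52 for C9-C7. The two nitrogen-nitrogen bonds of the azide show a bond order of 1.47 for N1-N8 and a bond order of 2.09 for N8-N4.

Now the height, the question we opened with. Barriers count from the separate molecules, as gas-phase electronic energy. The cost we asked about is a barrier of 16.2 kcal/mol. The product side closes the account with an energy of reaction of -79.1 kcal/mol between the isolated, relaxed molecules of the two sides. The barrier belongs to one initial conformer.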